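`C[C:4]1=[CH:1][CH2:6][S:10](=O)(=O)[CH2:3][CH:9]=[C:2]1c1ccoc1`

The bonds C6-S10 and C3-S10 have to break, and no new bond has to be made between atoms that stood apart: `C[C:4]1=[CH:1][CH2:6][S:10](=O)(=O)[CH2:3][CH:9]=[C:2]1c1ccoc1>>C/[C:4]([CH:1]=[CH2:6])=[C:2](\c1ccoc1)[CH:9]=[CH2:3].O=[S:10]=O`. As drawn, from left to right, this step is a cheletropic loss of sulfur dioxide from a 2,7-dihydrothiepine 1,1-dioxide to a hexa-1,3,5-triene whose middle double bond is cis along the chain. In the triene that forms, the chain runs cis through the middle double bond, so the two other groups on that bond, one of them a methyl group, stand cis to each other; whether the bond is labelled E or Z depends only on the priority ranks of its groups. The reactant `C[C:4]1=[CH:1][CH2:6][S:10](=O)(=O)[CH2:3][CH:9]=[C:2]1c1ccoc1` is a seven-membered ring of six carbon atoms and one sulfur atom. S10 is a sulfone sulfur: it carries two oxo oxygens and is bound to the two methylene carbons C6 and C3. C6 is bound to C1, a ring carbon with one hydrogen, and C1 is double-bonded to C4. C4 bears a methyl group and is joined by a single bond to C2. C2 bears a furan ring, attached through a beta carbon of that ring, and is double-bonded to C9. C9 has one hydrogen and is bound to C3. Each carbon attached to sulfur thus stands next to one end of a ring double bond. Loss of both carbon-sulfur bonds opens the ring and sets free `O=S=O`, in which sulfur keeps its two oxygens. The open chain is the triene `[CH2:6]=[CH:1]/[C:4](C)=[C:2](\[CH:9]=[CH2:3])c1ccoc1`. In it, C6-C1, C4-C2 and C9-C3 each rise to a double bond, and C1-C4 and C2-C9 each drop to a single bond. C6 and C3 are now terminal methylene carbons, C4 bears the methyl group and a vinyl group, and C2 bears the furan ring and a vinyl group. Both barriers are electronic energies in the gas phase, counted from the reactant at its lowest located minimum, on geometries from B3LYP-D3(BJ)/def2-SVP. At M06-2X/def2-TZVP this step's barrier is 36.4 kcal/mol, at ωB97M-V/def2-TZVP 39.5 kcal/mol: a move by +3.1 kcal/mol. Computed alike, 137 steps of its class show a median move of +2.7 kcal/mol; between +2.5 kcal/mol and +3.0 kcal/mol fall eight of ten moves: this step lies over the upper end of that span. For a next step of this class computed alike, add the class's median to its barrier at M06-2X/def2-TZVP and allow 0.3 kcal/mol either way for the barrier at ωB97M-V/def2-TZVP: in eight of ten cases or more a counted step stayed within the allowance. This step's own barriers, 36.4 kcal/mol at M06-2X/def2-TZVP and 39.5 kcal/mol at ωB97M-V/def2-TZVP, differ by 3.1 kcal/mol; the sum comes to 39.1 kcal/mol with the median, 0.4 kcal/mol away: outside the allowance. This step is one of the 137 steps counted.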